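`CC(C)(OC(F)(F)F)[C:9]#[CH:6].Cl[B:4](Cl)[Cl:2]>>CC(C)(OC(F)(F)F)/[C:9](=[CH:6]/[Cl:2])[B:4](Cl)Cl`

`CC(C)(C(F)(F)F)[C:9]#[CH:6].Cl[B:4](Cl)[Cl:2]>>CC(C)(C(F)(F)F)/[C:9](=[CH:6]/[Cl:2])[B:4](Cl)Cl`

Taken from left to right as drawn, the one reaction is a haloboration of an alkyne, boron and the halogen adding to one side over four centres and so is the other.

Same in both reactions: boron trichloride is one left-hand partner, and the other is a terminal alkyne, with hydrogen on C6 and a carbon bearing two methyl groups on C9. The right-hand side of each reaction is a single molecule, a chlorinated alkenylborane. For the trifluoromethoxy member and the trifluoromethyl member alike, the right-hand side has two bonds that the left-hand side lacks: C9-B4, which puts a dichloroboryl group on C9, and C6-Cl2, which puts chlorine on the terminal carbon. B4-Cl2 is gone, so boron keeps two of its three chlorines. C9-C6, triple on the left, is drawn double on the right.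

The one changed group: the trifluoromethoxy member has a trifluoromethoxy group, attached through its oxygen, and the trifluoromethyl member has a trifluoromethyl group, attached through its carbon. On each side of both reactions, that group stands on the carbon bonded to C9. This places it on an atom next to C9, and on no atom whose bonds change.

Only the level changes; the reaction energies stay electronic and in the gas phase; which member has the lower, that is the more negative, reaction energy is said only for differences above 1.0 kcal/mol; reactants and products keep the structures optimised at B3LYP-D3(BJ)/def2-SVP, at whichever level their energy is computed; both reaction energies are defined alike: the difference between the separate, relaxed molecules of the two sides, with the left-hand side subtracted.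

For the reaction energy at B3LYP/def2-SVP the calculation returns -12.6 kcal/mol for the trifluoromethoxy member and -10.4 kcal/mol for the trifluoromethyl member; the two differ by 2.2 kcal/mol, with the trifluoromethoxy member the lower.

The trifluoromethoxy member's reaction energy at B3LYP-D3(BJ)/def2-SVP amounts to -21.6 kcal/mol, the trifluoromethyl member's to -19.5 kcal/mol; the two differ by 2.1 kcal/mol, with the trifluoromethoxy member the lower.

Subtracting the trifluoromethoxy member's reaction energy from the trifluoromethyl member's gives the energy of a formal exchange: the trifluoromethyl member's reaction forwards, the trifluoromethoxy member's backwards.

The shifts from B3LYP/def2-SVP to B3LYP-D3(BJ)/def2-SVP are -9.0 kcal/mol (the trifluoromethoxy member) and -9.1 kcal/mol (the trifluoromethyl member); the difference was +2.2 kcal/mol and becomes +2.1 kcal/mol: a change of 0.1 kcal/mol.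

In this class, where 33 pairs of 38 reactions are counted, the median shift of a reaction energy is 6.6 kcal/mol in size, the median change of a difference 1.2 kcal/mol; eight in ten differences change by 1.8 kcal/mol or less; of 25 pairs with a lower member at B3LYP/def2-SVP, that member is still the lower at B3LYP-D3(BJ)/def2-SVP in 21, the other one in none, and the call is too close in 4; this pair was itself counted.

Looking ahead to the next pair of this class, the difference at B3LYP-D3(BJ)/def2-SVP can be put equal to the one at B3LYP/def2-SVP, a rule that is off by 1.8 kcal/mol or less eight times out of ten; the ranking is kept in 21 of 25 ranked pairs; one reaction energy alone shifts by 6.6 kcal/mol in the median, at least double the 1.2 kcal/mol of a difference; what is measured is the change of level, not the error of either level.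

This pair: a change of 0.1 kcal/mol in the difference, within the 1.8 kcal/mol that covers eight pairs in ten; and the trifluoromethoxy member keeps the lower reaction energy from B3LYP/def2-SVP to B3LYP-D3(BJ)/def2-SVP.

How often such an estimate holds was counted on some computed cases of the class; for further cases it may hold less often.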